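The structures as drawn, `CC(C)C/[C:4](=[CH:8]/[C:7](C)=[N:5]/C)[CH3:1]>>CC(C)C[C:4](/[CH:8]=[C:7](/C)[NH:5]C)=[CH2:1]`, put the reacting atoms in a single open chain. C1 starts as a methyl carbon on C4, and it carries H1. C4 also bears an isobutyl group and is double-bonded to C8, a carbon with one hydrogen. C8 is joined to C7, which bears a methyl group and is double-bonded to N5, and N5 bears a methyl group of its own. The chain C1, C4, C8, C7, N5 therefore links the carbon that gives up H1 to the nitrogen that receives it. Both species are neutral as drawn. On the right of the arrow, the former H1 stands on N5 and C1 is a methylene end. H1-C1 breaks and H1-N5 forms. C1-C4 rises to a double bond, and C8-C7 rises to a double bond. C4-C8 drops to a single bond, and C7-N5 drops to a single bond.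

The step drawn here, read from left to right, is a [1,5] sigmatropic shift of hydrogen from a methyl group, cis to the imine carbon and facing the lone pair of nitrogen, to the nitrogen of a 1-azadiene, giving a dienamine.

The saddle point and the minima on both sides were optimised at B3LYP-D3(BJ)/def2-SVP, and each other level discussed below is a single point on those structures. The drawings settle which bonds change, and they leave the energies open. How high does the saddle point stand above the reactant? How far apart do the reactant and the product lie? And how far does each number differ from one level to another?

The setting, unless another is named: electronic energy, B3LYP-D3(BJ)/def2-SVP, the gas phase, with a barrier measured from the reactant at its lowest located minimum. Passage from the reactant through the saddle point costs a 22.8 kcal/mol barrier above the reactant at its lowest located minimum, in electronic energy at B3LYP-D3(BJ)/def2-SVP in the gas phase. Between the two ends of the step, the calculation places a reaction energy of 2.0 kcal/mol between the reactant and the product, each at its lowest located minimum, in electronic energy at B3LYP-D3(BJ)/def2-SVP in the gas phase.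

The first single point exchanges the basis set alone. Crossing the saddle point then takes a 26.5 kcal/mol barrier above the reactant at its lowest located minimum, in electronic energy at B3LYP-D3(BJ)/6-31G(d)//B3LYP-D3(BJ)/def2-SVP in the gas phase. The two ends of the hydrogen shift are separated by a reaction energy of 5.9 kcal/mol between the reactant and the product, each at its lowest located minimum, in electronic energy at B3LYP-D3(BJ)/6-31G(d)//B3LYP-D3(BJ)/def2-SVP in the gas phase. Going from B3LYP-D3(BJ)/def2-SVP to B3LYP-D3(BJ)/6-31G(d)//B3LYP-D3(BJ)/def2-SVP, in electronic energy in the gas phase, raises the barrier, counted from the reactant at its lowest located minimum, by 3.7 kcal/mol.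

The next single point returns to the basis set of the geometry and exchanges the functional. Here the hydrogen shift carries a 20.8 kcal/mol barrier above the reactant at its lowest located minimum, in electronic energy at PBE0-D3(BJ)/def2-SVP//B3LYP-D3(BJ)/def2-SVP in the gas phase. Its two ends stand apart by a reaction energy of 1.6 kcal/mol between the reactant and the product, each at its lowest located minimum, in electronic energy at PBE0-D3(BJ)/def2-SVP//B3LYP-D3(BJ)/def2-SVP in the gas phase. Going from B3LYP-D3(BJ)/def2-SVP to PBE0-D3(BJ)/def2-SVP//B3LYP-D3(BJ)/def2-SVP, in electronic energy in the gas phase, lowers the barrier, counted from the reactant at its lowest located minimum, by 2.0 kcal/mol.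

Last comes a single point with another functional and another basis set. On the same structures, the calculation arrives at a 26.1 kcal/mol barrier above the reactant at its lowest located minimum, in electronic energy at ωB97X-D/6-311+G(d,p)//B3LYP-D3(BJ)/def2-SVP in the gas phase. For the two ends of the step it has a reaction energy of 2.8 kcal/mol between the reactant and the product, each at its lowest located minimum, in electronic energy at ωB97X-D/6-311+G(d,p)//B3LYP-D3(BJ)/def2-SVP in the gas phase. Going from B3LYP-D3(BJ)/def2-SVP to ωB97X-D/6-311+G(d,p)//B3LYP-D3(BJ)/def2-SVP, in electronic energy in the gas phase, raises the barrier, counted from the reactant at its lowest located minimum, by 3.3 kcal/mol.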